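Question: which bonds are lost and which are new in the step `Brc1ccc([C@@H:3]2[CH2:10][C@H:8]3[CH:2]=[CH:5][C@@H:9]2[CH:7]=[CH:1]3)cc1>>Brc1ccc([CH:3]=[CH2:10])cc1.[cH:8]1[cH:2][cH:5][cH:9][cH:7][cH:1]1`, and what stands at its reacting atoms?

Answer: C3 carries a para-bromophenyl group and one hydrogen, and its neighbour C10 is a methylene carbon. Beside these stand C8 and C9, each with one hydrogen; C8 is bonded to C10, and C9 to C3.

As drawn, from left to right, this step is a retro-Diels-Alder loss of an alkene from a bicyclooctadiene to an arene.

The reactant `Brc1ccc([C@@H:3]2[CH2:10][C@H:8]3[CH:2]=[CH:5][C@@H:9]2[CH:7]=[CH:1]3)cc1` has C8 and C9 as its two bridgehead carbons, linked by three bridges of two carbons each. One bridge is the saturated pair C10 and C3. In the second, C2 and C5 share a double bond, with C2 attached to C8 and C5 attached to C9. In the third, C1 and C7 share a double bond, with C1 attached to C8 and C7 attached to C9.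

The product side holds two separate molecules. One is `[CH2:10]=[CH:3]c1ccc(Br)cc1`, an alkene with the para-bromophenyl group on C3 and a methylene end at C10. The other is benzene, `[cH:8]1[cH:2][cH:5][cH:9][cH:7][cH:1]1`, whose ring has six carbons. C8, C2, C5, C9, C7 and C1 make up that ring.

Two bonds break: C8-C10 and C9-C3. C3-C10 rises to a double bond. No bond is drawn between carbons that were unbonded in the reactant. C8-C2, C8-C1, C5-C9 and C9-C7 are single in the reactant, C2-C5 and C7-C1 are double there, and in benzene all six are drawn alike as ring bonds of the arene.

Each reaction energy is taken between the separate, relaxed molecules of the two sides; one set of geometries, optimised at B3LYP-D3(BJ)/def2-SVP, serves both levels; all energies are electronic energies in the gas phase.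

This step's reaction energy is -7.0 kcal/mol at M06-2X/def2-TZVP and -3.0 kcal/mol at ωB97M-V/def2-TZVP; the shift is +4.0 kcal/mol.

For this class (149 counted steps), the shift has a median of +3.3 kcal/mol, eight of ten from +2.9 kcal/mol to +3.8 kcal/mol; among those counted, this step lies over that span.

As to a further step of the class, its reaction energy at M06-2X/def2-TZVP plus 3.3 kcal/mol stands for the one at ωB97M-V/def2-TZVP; the margin is 0.5 kcal/mol, that span's farthest reach from its median; the margin tells how well the one level can stand in for the other in this class, not how accurate either is.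

On this step: -7.0 kcal/mol plus 3.3 kcal/mol gives -3.7 kcal/mol; at ωB97M-V/def2-TZVP the calculation gives -3.0 kcal/mol, 0.7 kcal/mol away, outside the margin.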